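We put the step on the board as drawn: `c1cncc(-c2cc[n:2][c:3]([N:9]=[N+:7]=[N-:8])c2)c1>>c1cncc(-c2cc[n:2]3[n:8][n:7][n:9][c:3]3c2)c1`. C3 carries the azide group through N9, and its neighbour in the ring is N2, the pyridine nitrogen. At the end of the azide sits N8 with the formal negative charge, and N7, between N8 and N9, holds the formal positive one. A second pyridine ring hangs on the ring carbon opposite N2. On the product side N2-N8 is a new bond, and the two formal charges are gone. The product as drawn has a five-membered ring fused to the pyridine ring.

As drawn, from left to right, this step is an azide-tetrazole ring closure.

The saddle point and the minima on both sides were optimised at B3LYP-D3(BJ)/def2-SVP. Every other level is a single point on those geometries. So we have two questions for the board. How high does this saddle point stand above the azide at each level? And where does the product side come out against the reactant side?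

What follows is electronic energy at B3LYP-D3(BJ)/def2-SVP in the gas phase wherever nothing else is named, with each barrier counted from the reactant at its lowest located minimum.

We begin with the barrier. The level that found the geometries places the saddle point at a barrier of 20.7 kcal/mol in electronic energy above the reactant at its lowest located minimum at B3LYP-D3(BJ)/def2-SVP in the gas phase. The first single point brings a barrier of 18.6 kcal/mol in electronic energy above the reactant at its lowest located minimum at B3LYP/6-31G(d)//B3LYP-D3(BJ)/def2-SVP in the gas phase. A different functional and a different basis set make up the second single point, and there the calculation has a barrier of 21.0 kcal/mol in electronic energy above the reactant at its lowest located minimum at ωB97X-D/6-311+G(d,p)//B3LYP-D3(BJ)/def2-SVP in the gas phase.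

Now the reaction energies. We start from a reaction energy in electronic energy between the separate, relaxed molecules of the two sides at B3LYP-D3(BJ)/def2-SVP in the gas phase that comes to 1.6 kcal/mol. Next on the board goes a reaction energy in electronic energy between the separate, relaxed molecules of the two sides at B3LYP/6-31G(d)//B3LYP-D3(BJ)/def2-SVP in the gas phase that comes to -1.0 kcal/mol. The last entry is a reaction energy in electronic energy between the separate, relaxed molecules of the two sides at ωB97X-D/6-311+G(d,p)//B3LYP-D3(BJ)/def2-SVP in the gas phase that comes to -2.9 kcal/mol.

We return to the barrier and set each single point against the level of the geometries, in the same order. In electronic energy in the gas phase, the change from B3LYP-D3(BJ)/def2-SVP to B3LYP/6-31G(d)//B3LYP-D3(BJ)/def2-SVP lowers the barrier, counted from the reactant at its lowest located minimum, by 2.1 kcal/mol. In electronic energy in the gas phase, the change from B3LYP-D3(BJ)/def2-SVP to ωB97X-D/6-311+G(d,p)//B3LYP-D3(BJ)/def2-SVP moves the barrier, counted from the reactant at its lowest located minimum, by 0.4 kcal/mol, which counts as about the same.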